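Look first at what the forecaster had in hand: the two structures, the list of bonds that change, the level and the medium. It had no energy, no distance and no bond order from the calculation. You start from the same place. Here is the reaction as drawn: `C[N:3](N)[CH:7](C)[CH:9](N)[CH2:5]C>>C[N:3](N)[CH:9](N)[CH:7](C)[CH2:5]C`.

What can you read off it? On the left, C7 carries a methyl group and N3, and N3 itself bears a methyl group and an amino group. The neighbouring carbon, C9, carries an amino group and C5, the methylene end of an ethyl group. On the right, N3 sits on C9 and C5 sits on C7. The two central carbons stay joined to each other. C7-C5 and C9-N3 form, while C9-C5 and C7-N3 break. So two bonds form, two bonds break, and the two groups trade places across the pair of carbons.

What should such a swap cost? The forecaster reasoned that N3 and C5 would trade ends in one concerted motion across a four-center arrangement. It argued that a double migration of this kind is electronically unfavorable for a closed-shell ground state. The lone pair on N3 might help that atom across through a three-center bridge. The forecaster judged that C5 has no such assistance and must pass through an electron-deficient three-center arrangement. That carbon was thought to set the cost of the whole step.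

And the geometry? The forecaster pictured a bridged four-center geometry with the two carbon-nitrogen distances close together. It expected the breaking C7-N3 to be somewhat shorter than the forming C9-N3. The step should be close to thermoneutral, and the asymmetry should be small. The forecaster concluded that the transition state would be central overall.

Now to the calculation. The level is B3LYP-D3(BJ)/def2-SVP in the gas phase and the energies are given in electronic energy, unless something else is named; a barrier is counted from the minimum at the reactant end of the path. What separates the two ends of the reaction? The calculation gives a reaction energy in electronic energy between the minima at the two ends of the path at B3LYP-D3(BJ)/def2-SVP in the gas phase that comes to -1.1 kcal/mol. And how high is the climb between them? The step comes with a barrier of 98.2 kcal/mol in electronic energy above the minimum at the reactant end of the path at B3LYP-D3(BJ)/def2-SVP in the gas phase. The blind forecast of 50.0 kcal/mol for the barrier in electronic energy above the minimum at the reactant end of the path at B3LYP-D3(BJ)/def2-SVP in the gas phase lies 48.2 kcal/mol under the calculated value.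

What does the top of that climb look like? The reacting atoms form a ring of four atoms there. The optimised structure has a single imaginary frequency of 696i cm-1.

Take the bonds one at a time. C7-N3 breaks, so how far has it stretched at the top? The path starts from a C7-N3 distance of 1.47 Å at the reactant end of the path and passes through a C7-N3 distance of 2.30 Å at the transition state. The forecast of 2.00 Å for C7-N3 is 0.30 Å shorter than the calculated value.

Now the new bond on the nitrogen. C9-N3 forms in the same step. The path ends with a C9-N3 distance of 1.48 Å at the product end of the path and passes through a C9-N3 distance of 2.48 Å at the transition state. The forecast of 2.15 Å for C9-N3 is 0.33 Å shorter than the calculated value.

What about the migrating carbon? C9-C5 breaks and C7-C5 forms. For the old bond, the path starts from a C9-C5 distance of 1.54 Å at the reactant end of the path and passes through a C9-C5 distance of 2.26 Å at the transition state. For the new one, the path passes through a C7-C5 distance of 2.14 Å and ends with a C7-C5 distance of 1.54 Å at the product end of the path.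

Distances are one measure. How far has each bond come by the other? The bond orders are of Wiberg's kind, in the IAO basis and the charges are IAO charges. Take the pair that N3 and C5 leave: the bond order of C9-C5 at the transition state, 0.25, and that of C7-N3, 0.25, are about the same. Then take the pair they move to: the bond order of C9-N3 at the transition state, 0.05, is smaller than that of C7-C5, 0.38. Counted as progress, C7-N3 has made 76% of its change in bond order at the transition state, and C9-C5 has made 75% of its change in bond order. On the forming side, C7-C5 has made 38% of its change in bond order, and C9-N3 has made 4% of its change in bond order.

What happens along the path? Along the path C9-C5 and C7-N3 change together, and along the path C7-C5 changes before C9-N3. The path has a single stage.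

And the atoms that travel, what charges do they carry? For the nitrogen, the path starts with -0.16 e on N3 at the reactant end of the path and passes through -0.46 e on N3 at the transition state. For the carbon, the same two points give -0.23 e on C5 at the reactant end of the path and -0.33 e on C5 at the transition state.

Which bonds carry the motion at the top? C7-N3 makes up 40% of the stretching of the four forming and breaking bonds in the imaginary mode, and C7-C5 makes up 39% of the stretching of the four forming and breaking bonds in the imaginary mode. The remaining two come next: C9-C5 makes up 15% of the stretching of the four forming and breaking bonds in the imaginary mode, and C9-N3 makes up 6% of the stretching of the four forming and breaking bonds in the imaginary mode.

Now put all four bonds side by side. On average the four forming and breaking bonds stand at 48% of their change in bond order at the transition state, with a synchronicity of 0.62 at the transition state. The blind forecast that the transition state would be central holds: the saddle point is central.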